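`Cl[C:6](=[CH2:4])[CH:5]=[O:9].C1CO[CH:3]=[CH:7]C1`

The ring of reacting atoms at the saddle point has six members, C4, C6, C5, O9, C3 and C7, in the reaction `Cl[C:6](=[CH2:4])[CH:5]=[O:9].C1CO[CH:3]=[CH:7]C1>>Cl[C:6]1=[CH:5][O:9][C@@H:3]2OCCC[C@@H:7]2[CH2:4]1`. The step drawn here, read from left to right, is a hetero-Diels-Alder reaction of a heterodiene with an alkene. The heterodiene is `Cl[C:6](=[CH2:4])[CH:5]=[O:9]`, an aldehyde: C5 carries the double bond to O9 and is joined to C6, and C6 carries the chlorine and the double bond to the methylene end C4. The alkene is `C1CO[CH:3]=[CH:7]C1`, a ring of five carbons and one oxygen. Its double bond is C7-C3, where C3 is bonded to the ring oxygen and C7 to a ring methylene. Two bonds form: C4-C7 joins the methylene end of the heterodiene to C7, and O9-C3 joins the aldehyde oxygen to C3. C5-O9 drops to a single bond, and so do C4-C6 and C7-C3, while C6-C5 rises to a double bond. The saddle point is endo: the rest of the ring that holds C7 and C3 points towards C6 and C5. The product `Cl[C:6]1=[CH:5][O:9][C@@H:3]2OCCC[C@@H:7]2[CH2:4]1` has a new six-membered ring holding O9, and it shares C3 and C7 with the old ring. C3 now bears two oxygens, O9 and the one it started with, and C4 is a methylene between C6 and C7. Both barriers count from the separated molecules, at B3LYP-D3(BJ)/def2-SVP, with geometries and harmonic frequencies of that level, as ideal gases at 298.15 K and 1 atm each; in this class two molecules meet at the saddle point. To the electronic barrier are added the changes in zero-point energy and thermal enthalpy and the entropy term, which is minus the temperature times the change in entropy. In free energy the barrier of this step reads 27.6 kcal/mol, in electronic energy 12.8 kcal/mol: they differ by the correction, +14.8 kcal/mol. Two molecules become one unit at the saddle point, so free motion turns into vibration: the entropy term alone comes to +13.5 kcal/mol. 153 steps counted for the class: a median correction of +14.6 kcal/mol, four in five between +13.8 kcal/mol and +15.5 kcal/mol; this step's correction lies inside that range. An estimate for a further step of the class: its electronic barrier and 14.6 kcal/mol on top, give or take 0.9 kcal/mol; at least four counted steps in five bear that out. For this step the sum is 27.4 kcal/mol, the computed barrier 27.6 kcal/mol: a gap of 0.2 kcal/mol, inside the margin. B3LYP-D3(BJ)/def2-SVP puts this step's electronic barrier too low: on the same geometries ωB97M-V/def2-TZVP gives 21.1 kcal/mol.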